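Start with the drawing: `C1CC1[C:7]#[CH:1].Cl[B:4](Cl)[Cl:2]>>Cl[B:4](Cl)/[C:7](C1CC1)=[CH:1]\[Cl:2]`. On the alkyne, C7 carries a three-membered carbon ring, and C1 carries one hydrogen and nothing else. Boron B4 carries three chlorine atoms, and the one labelled Cl2 is the one that travels. In the product, B4 sits on C7 and keeps two chlorines, while Cl2 sits on C1 beside the hydrogen. Two bonds must form and one must break: C7-B4 forms, C1-Cl2 forms, B4-Cl2 breaks. C7-C1 is drawn triple on the left and double on the right.

The step drawn here, read from left to right, is a haloboration of an alkyne, boron and the halogen adding to one side over four centres.

As someone planning a reaction, I want to know how high the climb to the saddle point is. Is that one number, or does it depend on what kind of energy is quoted and where the count starts? Unless the sentence names something else, read every energy as electronic energy at ωB97M-V/def2-TZVP on geometries from B3LYP-D3(BJ)/def2-SVP in the gas phase and every barrier as measured from the separated molecules. The plain starting figure for this pair is a barrier of 17.9 kcal/mol in electronic energy above the separated molecules at ωB97M-V/def2-TZVP//B3LYP-D3(BJ)/def2-SVP in the gas phase.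

Now the other kinds of energy, one at a time. Zero-point energy is the vibrational energy that a molecule holds even at absolute zero. With that term in, the count comes to a barrier of 18.6 kcal/mol in electronic energy with zero-point energy above the separated molecules at ωB97M-V/def2-TZVP//B3LYP-D3(BJ)/def2-SVP in the gas phase. At B3LYP-D3(BJ)/def2-SVP in the gas phase, electronic energy with zero-point energy in place of electronic energy moves the barrier, counted from the separated molecules, by 0.7 kcal/mol: the two values count as about the same.

And the enthalpy? The calculation has a barrier of 18.2 kcal/mol in enthalpy above the separated molecules at ωB97M-V/def2-TZVP//B3LYP-D3(BJ)/def2-SVP in the gas phase. At B3LYP-D3(BJ)/def2-SVP in the gas phase, enthalpy in place of electronic energy moves the barrier, counted from the separated molecules, by 0.3 kcal/mol: the two values count as about the same.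

Free energy is the next term, and here the saddle point stands at a barrier of 30.7 kcal/mol in free energy (harmonic, 1 atm) above the separated molecules at ωB97M-V/def2-TZVP//B3LYP-D3(BJ)/def2-SVP in the gas phase. At B3LYP-D3(BJ)/def2-SVP in the gas phase, free energy (harmonic, 1 atm) in place of electronic energy raises the barrier, counted from the separated molecules, by 12.8 kcal/mol.

What happens when the low modes get their own treatment? The count then reads as a barrier of 31.1 kcal/mol in free energy (low modes after Grimme, 1 atm) above the separated molecules at ωB97M-V/def2-TZVP//B3LYP-D3(BJ)/def2-SVP in the gas phase. A change of standard state gives a barrier of 28.8 kcal/mol in free energy (harmonic, 1 M) above the separated molecules at ωB97M-V/def2-TZVP//B3LYP-D3(BJ)/def2-SVP in the gas phase. With both changes in place, the figure is a barrier of 29.2 kcal/mol in free energy (low modes after Grimme, 1 M) above the separated molecules at ωB97M-V/def2-TZVP//B3LYP-D3(BJ)/def2-SVP in the gas phase.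

So far every count began from the separated molecules. The two partners can also sit together as a complex at the reactant end of the path, and that minimum is a starting point of its own. Counted from there, the calculation has a barrier of 21.9 kcal/mol in electronic energy above the complex of the two partners at ωB97M-V/def2-TZVP//B3LYP-D3(BJ)/def2-SVP in the gas phase. The same starting point in free energy gives a barrier of 25.1 kcal/mol in free energy (harmonic, 1 atm) above the complex of the two partners at ωB97M-V/def2-TZVP//B3LYP-D3(BJ)/def2-SVP in the gas phase. Counted from the complex of the two partners the barrier in electronic energy at B3LYP-D3(BJ)/def2-SVP in the gas phase is 6.4 kcal/mol higher than counted from the separated molecules. The depth of the complex is no sharp number here: in a double-zeta basis close partners borrow each other's basis functions, and that lowers both the complex and the transition state by a few kcal/mol against the separated molecules.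

Where does the step lead? The path ends with a reaction energy of -11.2 kcal/mol in electronic energy between the minima at the two ends of the path at ωB97M-V/def2-TZVP//B3LYP-D3(BJ)/def2-SVP in the gas phase. The geometry method alone gives a reaction energy of -12.3 kcal/mol in electronic energy between the minima at the two ends of the path at B3LYP-D3(BJ)/def2-SVP in the gas phase.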